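`C[C:1](C)(C)[NH:3][C:7](N)=[O:6]`

Study note, one step. A tert-butyl group sits on N3, and next to N3 stands C7, which carries an amino group and a double bond to O6: `C[C:1](C)(C)[NH:3][C:7](N)=[O:6]>>[H]/[N:3]=[C:7](\N)[O:6][C:1](C)(C)C`. The class of this step gathers steps that start from one molecule, drawn from two public data sets and recomputed at one level, in each of which, as here, a carbon-oxygen bond forms, a carbon-nitrogen bond breaks, a carbon-nitrogen single bond becomes a double bond and a carbon-oxygen double bond becomes a single bond. For the class it counts which bonds change and which of them share an atom, nothing else in the molecule; no member has more than 10 non-hydrogen atoms.

The molecule on the left is a urea with C7 as its carbonyl carbon. Two nitrogens sit on C7: N3, which also holds one hydrogen and C1, and the amino nitrogen, which holds two hydrogens. C1 is the central carbon of the tert-butyl group, bonded to three methyl groups and to N3, with no hydrogen of its own. O6 is a terminal atom, bonded to C7 alone and carrying no substituent. Four atoms react: C1, N3, C7 and O6. C1-N3 breaks and C1-O6 forms. N3-C7 rises to a double bond, and C7-O6 drops to a single bond. At the saddle point the reacting atoms form a ring of four atoms. The product is an isourea: O6 now bears the tert-butyl group as well as C7, N3 bears its hydrogen and a double bond to C7, and C1 has oxygen in place of nitrogen as its fourth neighbour.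

One level throughout, B3LYP-D3(BJ)/def2-SVP, gas phase, geometries and harmonic frequencies included; in this class one molecule passes through the saddle point; each barrier is taken from the minimum at the reactant end of the path. The energy that vibrations keep at absolute zero, the zero-point energy, differs between starting point and saddle point: that difference is added to the electronic barrier. A correction of -2.5 kcal/mol leads from this step's barrier of 72.8 kcal/mol in electronic energy to 70.3 kcal/mol with zero-point energy. 111 steps of the class are counted: their median correction is -2.5 kcal/mol, and four of five run from -2.8 kcal/mol to -1.6 kcal/mol; this step's correction lies inside that range. Taking 2.5 kcal/mol off the electronic barrier of each of these steps gave the one with zero-point energy to within 0.9 kcal/mol in at least four cases in five: the margin to keep. For this step the median correction gives 70.3 kcal/mol, the computed barrier 70.3 kcal/mol: a gap of 0.0 kcal/mol, inside the margin.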